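We begin with what the forecaster has in front of it: the structures and the bonds that change. It has no number of the calculation. So we put only the drawing on the board: `C(OC)CO[c:1]1[cH:2][c:3](ccc1OC)NC(N[C@H](c1ccccc1)C)=O.[CH3:5]>>[CH3:5][C@@H:2]1[C:1](OCCOC)C(OC)=CC=[C:3]1NC(N[C@H](c1ccccc1)C)=O`.

In kind, the step is an addition of a small carbon radical to a carbon of a six-membered aromatic ring.

Let us read the drawing together. In the substrate, C1 carries the oxygen of the ether side chain, C3 carries the urea nitrogen, and C2 carries a hydrogen between them. C5 is the carbon of the methyl radical. C2-C5 forms. C1-C2 and C2-C3 each drop to a single bond, and the product is drawn with its radical on C1.

Now we follow the forecaster's thinking. The forecaster reasoned that the price would be the loss of aromatic stabilization, partly repaid by the new sigma bond. It expected an exothermic step and therefore an early transition state with a long forming bond. The forecaster judged the methyl radical nearly neutral in polarity, and it reasoned that the ring would give no strong polar help. It reasoned that the spin in the adduct would land on C1 and C3, beside the lone pairs of oxygen and nitrogen. That should lower the barrier slightly against plain benzene. The forecaster thought the two groups beside C2 would cost little. Weak dispersion contact with the side chains could trim the electronic barrier a little. The forecaster concluded with one figure for the barrier and one for C2-C5 in the transition structure.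

Now we turn to the calculation. Values are gas-phase electronic energy, measured from the separate molecules. Behind both energies and geometries stands a neural network potential named OrbMol v2.

We write the overall balance on the board, a step with a reaction energy of -17.3 kcal/mol, between the separate, relaxed molecules of both sides. How high is the climb? The saddle point stands at a barrier of 6.7 kcal/mol. The blind forecast of 8.0 kcal/mol for the barrier ended up 1.3 kcal/mol too high. The path started from a single initial conformer.

Next we look at the geometry, with the ring around C2 as our way in. The two ring bonds there appear as C1-C2 at 1.38 Å at the reactant end of the path and C2-C3 at 1.40 Å at the path's start. On the other side of the step, we write down C1-C2 at 1.50 Å at the path's product end, C2-C3 at 1.50 Å at the end of the path and C2-C5 at 1.55 Å at the end of the path. Between those two columns we place the saddle point, which has C1-C2 measuring 1.41 Å in the transition structure and C2-C3 at 1.42 Å at the transition state. For the new bond, the same picture has C2-C5 at 2.17 Å at the transition state. The forecast of 2.30 Å for C2-C5 came out 0.13 Å too long. The potential stands in for ωB97M-V with def2-TZVPD. The energy of the separated reactants was raised by four tenths of a kcal/mol, a correction fitted to DFT on steps of this kind.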